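`C[C:8]1=[C:1](C2CCCC2)[CH2:7][S:9](=O)(=O)[CH2:2]1>>C[C:8]([C:1](C1CCCC1)=[CH2:7])=[CH2:2].O=[S:9]=O`

`C[C:8]1=[C:1](F)[CH2:7][S:9](=O)(=O)[CH2:2]1>>C[C:8]([C:1](F)=[CH2:7])=[CH2:2].O=[S:9]=O`

The pair shown is made of two reactions of a single class: from left to right as drawn, a cheletropic loss of sulfur dioxide from a 3-sulfolene to a diene each time.

One group separates the cyclopentyl member from the fluoro member: C1 bears a cyclopentyl ring in the one and a fluorine atom in the other. On the left-hand side of each reaction stands a single molecule, a five-membered ring closed by C8, C1, C7, S9 and C2, in which S9 carries two oxygen atoms. On the right-hand side stand two molecules: sulfur dioxide, which holds S9 and its two oxygen atoms, and an open-chain diene with the carbon sequence C2, C8, C1, C7. In both reactions C7-S9 and C2-S9 are gone from the right-hand side, and S9 has no bond to carbon there. C7-C1 rises to a double bond and C8-C2 rises to a double bond, while C1-C8 drops to a single bond. The changed group is bonded to C1 on both sides, and C1 is itself an atom whose bonds change, with C7 and C8 as its neighbours. C1 has no bond to S9 on the left-hand side: C7 stands between them. The fluorine atom is bonded directly to C1; of the cyclopentyl ring, one carbon is bonded to C1 and the other four lie further off.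

Which member has the lower, that is the more negative, reaction energy is said only for differences above 1.0 kcal/mol; for both members the reaction energy is taken between the separate, relaxed molecules of the two sides, right-hand side less left-hand side; neither the kind of energy nor the level changes: each number is an electronic reaction energy at B3LYP-D3(BJ)/def2-SVP; the same structures, those optimised in the gas phase, are used in both media.

The cyclopentyl member has a reaction energy of 11.8 kcal/mol in the gas phase, the fluoro member one of 5.1 kcal/mol; the fluoro member's reaction energy is the lower of the two, by 6.7 kcal/mol.

In a conductor-like polarizable continuum model of acetonitrile the reaction energy of the cyclopentyl member is 15.9 kcal/mol and that of the fluoro member 8.2 kcal/mol: the fluoro member is lower in reaction energy by 7.7 kcal/mol.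

Subtracting the cyclopentyl member's reaction energy from the fluoro member's gives the energy of a formal exchange: the fluoro member's reaction forwards, the cyclopentyl member's backwards.

Between the gas phase and the conductor-like model of acetonitrile the shifts in reaction energy are +4.1 kcal/mol for the cyclopentyl member, +3.1 kcal/mol for the fluoro member; the difference reads -6.7 kcal/mol in the gas phase and -7.7 kcal/mol in the conductor-like model of acetonitrile and so changes by 1.0 kcal/mol.

For this class the count runs over 365 pairs, which draw on 285 reactions: one reaction energy shifts by 3.2 kcal/mol and a pair's difference by 0.5 kcal/mol (median sizes); in eight pairs out of ten the difference changes by 0.9 kcal/mol at most; a lower member is named in the gas phase in 269 pairs; in the conductor-like model of acetonitrile that member stays lower in 258, gives way in none, and the call is too close in 11; this pair is part of that count.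

In the case of one more pair from this class, the difference in the gas phase serves as the estimate in the conductor-like model of acetonitrile, to within 0.9 kcal/mol eight times out of ten; the lower member stays the lower in 258 of 269 pairs that can be ranked; single reaction energies are shifted at least twice as much, 3.2 kcal/mol against 0.5 kcal/mol in the median; agreement between the two settings is counted; the accuracy of the continuum model is a separate matter.

In this pair the difference changes by 1.0 kcal/mol, outside the rule's 0.9 kcal/mol; and the fluoro member keeps the lower reaction energy from the gas phase to the conductor-like model of acetonitrile.

How often such an estimate holds was counted on some computed cases of the class; for further cases it may hold less often.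

B3LYP-D3(BJ)/def2-SVP puts the gas-phase reaction energies too low: on the same geometries ωB97M-V/def2-TZVP gives +20.8 kcal/mol for the cyclopentyl member and +15.1 kcal/mol for the fluoro member.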